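`FC(F)(F)C[C:5](=[O:2])[CH2:3][SiH3:9]>>FC(F)(F)C[C:5]([O:2][SiH3:9])=[CH2:3]`

`COC(=O)CC[C:5](=[O:2])[CH2:3][SiH3:9]>>COC(=O)CC[C:5]([O:2][SiH3:9])=[CH2:3]`

The pair shown is made of two reactions of a single class: from left to right as drawn, a 1,3-shift of a silyl group from carbon to oxygen each time.

A single group is exchanged between the two reactions: a trifluoromethyl group, one carbon bearing three fluorine atoms, in the trifluoromethyl member, and a (methoxycarbonyl)methyl group, a methylene carbon bearing a methyl ester, in the (methoxycarbonyl)methyl member. The left-hand side of each reaction is a ketone with a silyl group on its alpha carbon: C5 is the carbonyl carbon, O2 its oxygen, and C3 the methylene carbon that joins C5 to the silicon atom Si9. The right-hand side of each reaction is a silyl enol ether, in which Si9 stands on O2 and C3 is a terminal methylene end. The right-hand side has the Si9-O2 bond, which the left-hand side lacks, and the Si9-C3 bond is gone. The C3-C5 bond rises to a double bond, and the C5-O2 bond drops to a single bond. On both sides of both reactions, the exchanged group sits further off from these atoms: it is bonded to an unlabelled methylene carbon, and that carbon is bonded to C5.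

The four reaction energies are computed at B3LYP-D3(BJ)/def2-SVP for the gas phase; a difference of 1.0 kcal/mol or less is too close to call; above that, the lower reaction energy is the more negative or less positive one; for both members the reaction energy is taken between the reactant and the product, each at its lowest located minimum, right-hand side less left-hand side; structures are not part of the comparison: reactants and products are those of B3LYP-D3(BJ)/def2-SVP, and so are the harmonic frequencies; a molecule's zero-point-corrected energy takes in, beside the electronic energy, the energy that its harmonic vibrations keep at absolute zero.

In electronic energy, -6.3 kcal/mol is computed as the reaction energy of the trifluoromethyl member, -3.9 kcal/mol as that of the (methoxycarbonyl)methyl member; the two differ by 2.4 kcal/mol, with the trifluoromethyl member the lower.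

Taken in the zero-point-corrected energy, the reaction energy is -5.8 kcal/mol in the trifluoromethyl member's case and -3.1 kcal/mol in the (methoxycarbonyl)methyl member's; the two differ by 2.7 kcal/mol, with the trifluoromethyl member the lower.

The difference, the (methoxycarbonyl)methyl member's reaction energy less the trifluoromethyl member's, is what a formal exchange would cost or give: the (methoxycarbonyl)methyl member's reaction forwards together with the trifluoromethyl member's backwards.

The shifts from electronic energy to the zero-point-corrected energy are +0.5 kcal/mol (the trifluoromethyl member) and +0.8 kcal/mol (the (methoxycarbonyl)methyl member); the difference reads +2.4 kcal/mol in electronic energy and +2.7 kcal/mol in the zero-point-corrected energy and so changes by 0.3 kcal/mol.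

In this class, where 196 pairs of 185 reactions are counted, the median shift of a reaction energy is 0.2 kcal/mol in size, the median change of a difference 0.2 kcal/mol; eight in ten differences change by 0.4 kcal/mol or less; a lower member can be named in electronic energy in 145 pairs: in the zero-point-corrected energy the same member is lower in 143, the other in none, and the call is too close in 2; this pair was itself counted.

If a further pair from the class is to be judged, carry the difference in electronic energy over unchanged; eight times out of ten the difference in the zero-point-corrected energy lies within 0.4 kcal/mol of that; the lower member stays the lower in 143 of 145 pairs that can be ranked; here the difference is no steadier than a single reaction energy, whose median shift is 0.2 kcal/mol against 0.2 kcal/mol; the counts compare one setting with the other and give no verdict on the harmonic treatment.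

This pair: a change of 0.3 kcal/mol in the difference, within the 0.4 kcal/mol that covers eight pairs in ten; and the trifluoromethyl member keeps the lower reaction energy from electronic energy to the zero-point-corrected energy.

How often such an estimate holds was counted on some computed cases of the class; for further cases it may hold less often.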